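Student: What sits at the reacting atoms of this step, and which bonds change?

Tutor: Start at the reacting atoms of `[CH2:1]=[O+:8][O-:2].C[OH:5]>>C[O:5][CH2:1][O:8][OH:2]`: C1 is a methylene carbon with two hydrogens, double-bonded to O8, and O5 carries a methyl group and H5. As drawn, from left to right, this step is an addition of the O-H bond of a single water or alcohol molecule across a carbonyl oxide, computed in the gas phase. The left side holds two molecules. The carbonyl oxide `[CH2:1]=[O+:8][O-:2]` is a chain of three heavy atoms, C1, O8 and O2, with the formal positive charge on O8 and the formal negative charge on the terminal O2. Beside it stands methanol, `C[OH:5]`. The right side holds one molecule, methoxymethyl hydroperoxide, `C[O:5][CH2:1][O:8][OH:2]`, with no formal charges. On that side C1-O5 is a new bond, linking the methanol oxygen to the methylene carbon. O5-H5 is gone: H5 passes from O5 to O2, where O2-H5 forms. C1-O8 drops to a single bond.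

The comparison is of electronic energies in the gas phase; a reaction energy is the difference between the separate, relaxed molecules of the two sides; both levels are run on one set of geometries, from B3LYP-D3(BJ)/def2-SVP. This step's reaction energy reads -58.0 kcal/mol at M06-2X/def2-TZVP and -56.0 kcal/mol at ωB97M-V/def2-TZVP; the shift is +2.0 kcal/mol. For this class (95 counted steps), shifts run from +0.5 kcal/mol to +2.2 kcal/mol in eight cases of ten, with a median of +1.6 kcal/mol; this step is among those counted and lies inside that span. With a further step of this class in hand, add 1.6 kcal/mol to its reaction energy at M06-2X/def2-TZVP to estimate the one at ωB97M-V/def2-TZVP; the margin is 1.1 kcal/mol (how far the span above reaches from its median); that margin is on the change of level alone. Worked on this step, -58.0 kcal/mol plus 1.6 kcal/mol makes -56.4 kcal/mol; the calculation at ωB97M-V/def2-TZVP has -56.0 kcal/mol; the difference, 0.4 kcal/mol, is inside the margin.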